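What sits on the reacting atoms is the thing to read in `N#CC[N:8]=[N+:2]=[N-:1].C[Si](C)(C)[C:6]#[CH:5]>>C[Si](C)(C)[c:6]1[n:1][n:2][n:8](CC#N)[cH:5]1`. On the azide side, N8 carries a methylene group, and that methylene carries a cyano group, so the cyano group stands one carbon away from the reacting nitrogen and takes no part in the bond changes. N2 and N1 carry no substituent. N2 is drawn with a formal plus charge and N1 with a formal minus charge, and N1 is the open end of the nitrogen chain. On the alkyne side, C6 carries a trimethylsilyl group, with silicon bonded straight to that carbon, and C5 carries a hydrogen. The alkyne is therefore terminal, with the silyl group on its inner carbon.

The step drawn here, read from left to right, is a 1,3-dipolar cycloaddition of an azide to an alkyne.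

Two bonds form and no bond breaks. N8-C5 joins the substituted end of the azide to the hydrogen-bearing carbon of the alkyne. N1-C6 joins the bare end of the azide to the silyl-bearing carbon. Both new bonds belong to the same step. Three bonds between reacting atoms stay in place and change character. C5-C6 is drawn as a triple bond in the alkyne and is a ring bond in the product. N2-N1 and N8-N2 are drawn as double bonds in the azide and are also ring bonds in the aromatic product.

The product `C[Si](C)(C)[c:6]1[cH:5][n:8](CC#N)[n:2][n:1]1` is a five-membered ring of three nitrogens and two carbons, drawn with no formal charges. Going round it from N8, one meets C5, C6, N1 and N2, and then N8 again. Every group stays where it started: the methylene with its cyano group on N8, the trimethylsilyl group on C6 and the hydrogen on C5. N1 and N2 end up as bare ring nitrogens. In the ring as drawn, C5 stands between the two substituted atoms, N8 and C6, and N1 and N2 fill the other side.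

At B3LYP-D3(BJ)/def2-SVP in the gas phase: electronic energies, counted from the complex of the two partners; a bond's progress is the share made of its change in Wiberg bond order between the path's two ends. The step has a barrier of 17.0 kcal/mol and a reaction energy of -62.1 kcal/mol. The saddle point has N8-C5 at 2.17 Å (bond order 0.28) and N1-C6 at 2.21 Å (bond order 0.30). On the mean the two forming bonds have come 22% of their way at the saddle point; the 145 steps of its class computed alike show a median of 22%, eight of ten between 21% and 24%: this step lies at that median. Cut in two at their median reaction energy, -66.6 kcal/mol, these steps part so: the more downhill half has its saddle points at a median of 21%, the other half at 22%: in this class the two halves do not part clearly; this step is of the less downhill half. Beside two other classes computed alike, from the most downhill on, each with its median reaction energy and the median of how far the bonds have come at its saddle points: this step's class, 145 steps: -66.6 kcal/mol, 22%; a Wolff rearrangement, 90 steps: -23.2 kcal/mol, 40%; a four-electron ring opening of a 1-azetine, 284 steps: -6.2 kcal/mol, 46%. At the more reliable ωB97M-V/def2-TZVP the median reaction energy for the Wolff rearrangement would be about -33 kcal/mol in place of -23.2 kcal/mol.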